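What changes in this step, and what barrier do I quote for it?

Start with the groups on and next to the reacting atoms, in the step as drawn: `C/[CH:4]=[C:3](\O)N[CH:6](C)[CH:7]=O>>C[CH:4]([CH:7]=O)[C:3]1(O)N[CH:6]1C`. This step is classed by the bonds that change in it: two carbon-carbon bonds form, a carbon-carbon bond breaks and a carbon-carbon double bond becomes a single bond; the other members are steps that start from one molecule, taken from a public data set and computed anew, that share this pattern. In the steps of one class the same bonds change and the same ones share an atom; the members have at most 10 non-hydrogen atoms.

The reactant is one open chain. C4 bears a methyl group and a hydrogen and is double-bonded to C3. C3 carries a hydroxyl group and the nitrogen. That nitrogen, with its own hydrogen, links C3 to C6. C6 bears a methyl group and a hydrogen, and its remaining bond goes to C7, the carbon of the aldehyde group. C6-C7 breaks and C7-C4 forms, joining the aldehyde carbon to C4. C6-C3 forms in the same step, and C3-C4 drops to a single bond. At the saddle point C3, C4, C7 and C6 form a ring of four atoms. The product holds a new ring of three atoms: C3, the nitrogen and C6. In that ring C3 bears the hydroxyl group and C4, and C6 bears its methyl group and a hydrogen; C4 bears a methyl group, a hydrogen and the aldehyde group.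

One level throughout, B3LYP-D3(BJ)/def2-SVP, gas phase, geometries and harmonic frequencies included; in this class one molecule passes through the saddle point; each barrier is taken from the minimum at the reactant end of the path. Vibrations keep half a quantum each even at absolute zero: the zero-point energy; its change on the way to the saddle point goes into the barrier. This step's barrier goes from 62.9 kcal/mol in electronic energy to 61.5 kcal/mol with zero-point energy: by -1.4 kcal/mol. Four in five of 257 counted steps of the class show a correction from -3.1 kcal/mol to -1.3 kcal/mol, median -2.0 kcal/mol; this step's correction lies inside that range. The rule to carry over: electronic barrier less 2.0 kcal/mol gives the barrier with zero-point energy, within 1.1 kcal/mol for at least four in five counted steps. What the median correction gives here, 60.9 kcal/mol, misses the computed 61.5 kcal/mol by 0.6 kcal/mol: inside the margin.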